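`C[Si](C)(C)C[C:6]1=[N:7][C@H:5](C)[CH2:1]1`

Notes to self on the azetine opening, substituents to begin with. C6 carries a trimethylsilylmethyl group, with the silicon one carbon away from the ring. C5 carries a methyl group and a hydrogen, C1 is a ring methylene with two hydrogens, and N7 has nothing on it beyond its two ring neighbours. The reaction as drawn: `C[Si](C)(C)C[C:6]1=[N:7][C@H:5](C)[CH2:1]1>>C[Si](C)(C)C[C:6](=[CH2:1])/[N:7]=[CH:5]/C`.

The reactant is a four-membered ring containing one nitrogen. As drawn, from left to right, this step is a four-electron ring opening of a 1-azetine.

Now the bookkeeping. C1-C5 breaks, and the ring opens. C1-C6 rises to a double bond. N7-C5 rises to a double bond. C6-N7 drops to a single bond. That makes one bond broken, none formed between new partners, and three changes of order. The product is an open chain running C1, C6, N7, C5: a methylene end on one side, a methyl-bearing carbon on the other, and the silyl-bearing side arm still on C6. C5 is drawn as a stereocentre in the reactant and is no stereocentre in the product.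

Open questions for the transition state. How long has the breaking bond become? How far has it travelled towards its product bond order, and where do the three changing bonds stand at that point? Does charge shift at either end of the bond that opens? Where between reactant and product does the saddle point lie?

Charges are IAO charges and bond orders are Wiberg bond orders in the IAO basis, at B3LYP-D3(BJ)/def2-SVP.

Length to begin with: the calculation places C1-C5 at 1.56 Å at the reactant end of the path and C1-C5 at 2.11 Å at the transition state. The bond that opens carries a bond order of 0.58 for C1-C5, and C1-C5 has covered 44% of the way to its product bond order. The three bonds that change order carry a bond order of 1.31 for C1-C6, a bond order of 1.32 for N7-C5 and a bond order of 1.52 for C6-N7.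

On to the two ends of the opening bond. The ring methylene shows a charge of -0.29 e on C1 at the reactant end of the path and a charge of -0.38 e on C1 at the transition state. The methyl-bearing carbon shows a charge of 0.03 e on C5 at the reactant end of the path and a charge of 0.07 e on C5 at the transition state.

And the position on the path? This is a central transition state. The path has a single stage. The optimised saddle point has a single imaginary frequency of 640i cm-1.

Only now the energies, the part to look at once the geometry is straight. Energies are given in electronic energy at ωB97M-V/def2-TZVP//B3LYP-D3(BJ)/def2-SVP in the gas phase, unless something else is named, and a barrier is counted from the minimum at the reactant end of the path. How high is the pass? The climb comes out as a 35.2 kcal/mol barrier in electronic energy above the minimum at the reactant end of the path at ωB97M-V/def2-TZVP//B3LYP-D3(BJ)/def2-SVP in the gas phase. And where does the open chain end up? The step closes with a -1.4 kcal/mol reaction energy in electronic energy between the minima at the two ends of the path at ωB97M-V/def2-TZVP//B3LYP-D3(BJ)/def2-SVP in the gas phase.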